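From `C[C:5]#[N+:1][N-:8][CH:7]=[O:3]>>C[c:5]1[n:1][n:8][cH:7][o:3]1` the bonds to be made and broken can be named: C5-O3 forms, and C5-N1 and C7-O3 give up bond order. As drawn, from left to right, this step is a ring closure of an N-acyl nitrile imine to a 1,3,4-oxadiazole. The reactant `C[C:5]#[N+:1][N-:8][CH:7]=[O:3]` is one molecule, so the step is intramolecular, and its five labelled atoms form an unbranched chain that runs C5, N1, N8, C7, O3. C5 carries a methyl group and is joined to N1 by a triple bond. N1 bears a formal positive charge and is singly bonded to N8, which bears a formal negative charge. N8 carries the formyl group: C7 holds one hydrogen and is doubly bonded to O3, the terminal oxygen of the chain. The new bond C5-O3 joins the two ends of the labelled chain. Three bonds that are already present change their order, and none of the bonds between the labelled atoms is lost entirely. C5-N1 drops to a double bond. N8-C7 rises to a double bond. C7-O3 drops to a single bond. The nitrogen-nitrogen bond is drawn single on both sides. The product `C[c:5]1[n:1][n:8][cH:7][o:3]1` is a five-membered ring of C5, N1, N8, C7 and O3, closed by the new bond; C5 now bears O3 beside its methyl group, O3 now stands between two carbons, and the formal charges on N1 and N8 are gone. Counted from the reactant at its lowest located minimum: electronic energies, gas phase, geometries from B3LYP-D3(BJ)/def2-SVP throughout. At B3LYP/def2-SVP this step's barrier is 7.7 kcal/mol, at B3LYP-D3(BJ)/def2-SVP 7.0 kcal/mol: a move by -0.7 kcal/mol. The 97 steps of its class computed alike show -1.1 kcal/mol in the median for that change, eight of ten between -1.2 kcal/mol and -0.8 kcal/mol: this step lies over the upper end of that span. A next step of this class computed alike: its barrier at B3LYP/def2-SVP plus the class's median, give or take 0.3 kcal/mol, is what to expect at B3LYP-D3(BJ)/def2-SVP: it held in eight of ten or more of these steps. On this step itself 7.7 kcal/mol with the median added gives 6.6 kcal/mol, 0.4 kcal/mol from the 7.0 kcal/mol at B3LYP-D3(BJ)/def2-SVP: outside that allowance; with nothing added the two barriers lie 0.7 kcal/mol apart; this step is itself among the 97 steps counted.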